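I see four atoms in a chain, and so did the forecaster. The forecaster thought at once of a four-membered ring that would have to close at the transition state. The forecaster reasoned that two single bonds swapping partners in so small a ring would carry an electronic penalty, and it reasoned that the barrier should therefore be high.

Let me fix the structures for myself. The reactant is `C[N:1](O)[CH2:3][NH:2][OH:5]`. N1 carries a methyl group and a hydroxyl group. N1 is bonded to the methylene carbon C3. C3 is bonded to N2, and N2 carries the hydroxyl oxygen O5. The product is `C[N:1](O)[NH:2][CH2:3][OH:5]`. There N1 is bonded to N2, N2 to C3, and C3 carries O5. I count the changes. N1-N2 forms. C3-O5 forms. C3-N1 breaks. N2-O5 breaks. Four bonds, four reacting atoms, one ring of four atoms at the saddle point. One molecule on each side.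

Back to the forecaster. The forecaster mistakenly argued that the lone pair on N1 could help push C3 out as an incipient cation, though N1 is the atom that leaves C3 and the lone pair that could support such a cation is on N2. It reasoned that the bond from N2 to O5 would be the weakest one present and should part readily. The forecaster pictured a polar transition state, with C3 expected positive and O5 expected negative. It thought that this polarity would take something off the barrier, but that the four-centre penalty would remain. That reasoning gave the forecaster its guessed barrier.

On position, the forecaster judged that the bonds lost and the bonds made should be about equal in worth. The forecaster concluded that the transition state would therefore be central. The forecaster inferred that C3-N1 should be stretched but not severed, and that C3-O5 should be about as far made as the other was broken.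

Now the geometry. The saddle point shows lengths of 1.78 Å for N1-N2 and 2.07 Å for C3-O5 and 1.68 Å for C3-N1 and 2.14 Å for N2-O5 at the transition state.

Next I ask how much bonding sits in each contact. One convention comes with that: the charges are IAO charges and the bond orders are of Wiberg's kind, in the IAO basis, at B3LYP-D3(BJ)/def2-SVP on the data set's geometries. For the two breaking bonds, the bond order of C3-N1 at the transition state, 0.61, is larger than that of N2-O5, 0.31. For the two forming bonds, the bond order of C3-O5 at the transition state, 0.26, is smaller than that of N1-N2, 0.58. On the shares of change: N2-O5 has made 73% of its change in bond order at the transition state, and C3-O5 has made 25% of its change in bond order. Over the whole ring, the four forming and breaking bonds have made 48% of their change in bond order on average. The calculation also gives a synchronicity of 0.78 at the transition state.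

The charges come next. The calculation puts C3 with a charge of 0.05 e at the transition state and O5 with a charge of -0.78 e.

Now I need energies. A word on what they mean: unless something else is named, an energy here is an electronic energy at B3LYP-D3/TZVP in the gas phase, and a barrier is counted from the reactant as the data set optimised it on its own. The RGD1 data set reports no path followed from this saddle point at a DFT level; it assigned the saddle point to this reaction with a trained classifier; the energies, at B3LYP-D3/TZVP, are the set's own, and the bond orders and charges are ours, at B3LYP-D3(BJ)/def2-SVP on the set's geometries. The calculation gives a barrier in electronic energy at B3LYP-D3/TZVP in the gas phase (above the reactant as the data set optimised it on its own) that comes to 74.0 kcal/mol. Between the two sides it gives a -20.8 kcal/mol reaction energy in electronic energy at B3LYP-D3/TZVP in the gas phase (between the molecules of the two sides, each as the data set optimised it on its own). At this level the calculation puts the reaction further downhill than the forecaster's guess of bonds about equal in worth implies. For the way back it gives a 94.8 kcal/mol reverse barrier in electronic energy at B3LYP-D3/TZVP in the gas phase (above the product as the data set optimised it on its own).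

I go item by item. On the barrier: the blind forecast of 55.0 kcal/mol for the barrier in electronic energy at B3LYP-D3/TZVP in the gas phase (above the reactant as the data set optimised it on its own) lies 19.0 kcal/mol under the calculated value. On the position of the saddle point: the blind forecast that the transition state would be central holds: the saddle point is central. On the forming carbon-oxygen bond: the blind forecast of 2.05 Å for C3-O5 at the transition state is 0.02 Å shorter than the calculated value and counts as a hit. On the breaking carbon-nitrogen bond: the forecast of 1.95 Å for C3-N1 is 0.27 Å longer than the calculated value.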